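Which bonds have to change in `COC(=O)[C:3]1=[C:6]([N+](=O)[O-])[C@H:1]2O[C@@H:2]1[CH:5]=[CH:9]2>>COC(=O)[c:3]1[c:6]([N+](=O)[O-])[cH:1]o[cH:2]1.[CH:9]#[CH:5]`, and what does the calculation give for the barrier of this step?

The two bonds that have to break are C1-C9 and C2-C5. As drawn, from left to right, this step is a retro-Diels-Alder loss of an alkyne from a 7-oxanorbornadiene to a furan. The reactant is a bicycle: a six-membered carbon ring of C1, C6, C3, C2, C5 and C9, with one oxygen bridging C1 and C2. C1 and C2 are the bridgehead carbons, and each carries one hydrogen. C3 and C6 are joined by a ring double bond; C3 carries the methyl ester group and C6 the nitro group. C5 and C9 are joined by the other ring double bond, and each carries one hydrogen. C5 and C9 end up as acetylene, with C5-C9 as its triple bond. What is new in the furan is the aromaticity of the five-membered ring of the oxygen, C1, C6, C3 and C2, in which C1-C6 and C3-C2 each gain double-bond character and C6-C3 drops to a single bond. C1 and C2 now each bear the ring oxygen, one hydrogen and one ring carbon.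

Both barriers count from the reactant at its lowest located minimum, at B3LYP-D3(BJ)/def2-SVP in the gas phase, with geometries and harmonic frequencies of that level; in this class one molecule passes through the saddle point. The energy that vibrations keep at absolute zero, the zero-point energy, differs between starting point and saddle point: that difference is added to the electronic barrier. In electronic energy the barrier is 36.6 kcal/mol, with zero-point energy 33.2 kcal/mol: this step's correction comes to -3.4 kcal/mol. Counted over 222 of the class's steps, the correction has a median of -2.9 kcal/mol; the middle four fifths reach from -3.4 kcal/mol to -2.3 kcal/mol; the step told here lies at the lower end of that range. With 2.9 kcal/mol taken off, the electronic barrier met the barrier with zero-point energy within 0.6 kcal/mol in at least four of five counted steps; the same serves for a further step of the class. Applied here the rule yields 33.7 kcal/mol, the calculation 33.2 kcal/mol; that leaves 0.5 kcal/mol, which is inside the margin.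

How often such an estimate holds was counted on some computed cases of the class; for further cases it may hold less often.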